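Question: for the addition of `N#CC[N:8]=[N+:6]=[N-:5]` to `[CH2:9]=[CH:4]C=O`, which numbers can each be quoted as the barrier of the one saddle point?

The bonds change in a ring of five atoms: N8, N6 and N5 of the azide, C4 and C9 of the alkene. The labelled reaction is `N#CC[N:8]=[N+:6]=[N-:5].O=C[CH:4]=[CH2:9]>>N#CC[N:8]1[N:6]=[N:5][CH2:9][C@H:4]1C=O`. N8 is the nitrogen that carries the cyanomethyl group, and N5 is the free end of the azide. C4 is the alkene carbon that bears the aldehyde group, and C9 is the methylene end. Two bonds form: N8-C4 closes between the substituted nitrogen and the substituted carbon, and N5-C9 closes between the two ends. C4-C9 drops to a single bond, and so does N8-N6. The product `N#CCN1N=NC[C@H]1C=O` is a five-membered ring with one nitrogen-nitrogen double bond left in it. At the saddle point the aldehyde's carbonyl group lies s-trans to the reacting C4-C9 double bond.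

How high is the climb to this saddle point? From which starting point is it counted, and what does another level or a surrounding medium do to it?

A convention comes ahead of any energy: what follows is electronic energy at ωB97M-V/def2-TZVP on geometries from B3LYP-D3(BJ)/def2-SVP in the gas phase wherever nothing else is named, with each barrier counted from the separated molecules. With that zero the calculation gives a 16.5 kcal/mol barrier in electronic energy above the separated molecules at ωB97M-V/def2-TZVP//B3LYP-D3(BJ)/def2-SVP in the gas phase.

Now the starting point. Which other zero do two molecules that meet on the way offer? The same saddle point then has a 22.3 kcal/mol barrier in electronic energy above the complex of the two partners at ωB97M-V/def2-TZVP//B3LYP-D3(BJ)/def2-SVP in the gas phase. How far apart do the two zeros lie at the level of the geometries? There, counted from the complex of the two partners the barrier in electronic energy at B3LYP-D3(BJ)/def2-SVP in the gas phase is 8.0 kcal/mol higher than counted from the separated molecules. One caution: in a basis of this size each partner borrows the other's basis functions once the two are close, which lowers the complex and the transition state by a few kcal/mol against the separated molecules (basis-set superposition).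

Next the level of theory, with the geometries kept. Side by side, the barrier in electronic energy above the separated molecules in the gas phase, always with the saddle point and the minima on both sides as optimised at B3LYP-D3(BJ)/def2-SVP, comes to 10.4 kcal/mol at B3LYP-D3(BJ)/def2-SVP, 9.9 kcal/mol at PBE0-D3(BJ)/def2-SVP, 15.9 kcal/mol at ωB97X-D/6-311+G(d,p), 18.6 kcal/mol at ωB97X-D/def2-TZVP and 16.5 kcal/mol at ωB97M-V/def2-TZVP. Each entry can also be set against the geometry's own level. For one, going from B3LYP-D3(BJ)/def2-SVP to PBE0-D3(BJ)/def2-SVP//B3LYP-D3(BJ)/def2-SVP, in electronic energy in the gas phase, moves the barrier, counted from the separated molecules, by 0.6 kcal/mol, which counts as about the same. Then going from B3LYP-D3(BJ)/def2-SVP to ωB97X-D/6-311+G(d,p)//B3LYP-D3(BJ)/def2-SVP, in electronic energy in the gas phase, raises the barrier, counted from the separated molecules, by 5.4 kcal/mol. With the other basis, going from B3LYP-D3(BJ)/def2-SVP to ωB97X-D/def2-TZVP//B3LYP-D3(BJ)/def2-SVP, in electronic energy in the gas phase, raises the barrier, counted from the separated molecules, by 8.1 kcal/mol.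

The medium closes the answer. What does a continuum around the molecules do to the barrier? For toluene, going from the gas phase to a conductor-like polarizable continuum model of toluene at B3LYP-D3(BJ)/def2-SVP, in electronic energy, raises the barrier, counted from the separated molecules, by 1.2 kcal/mol. In the second model of the same solvent, going from the gas phase to the SMD (solvation model based on density) continuum model of toluene at B3LYP-D3(BJ)/def2-SVP, in electronic energy, moves the barrier, counted from the separated molecules, by 0.2 kcal/mol, which counts as about the same. For acetonitrile, going from the gas phase to a conductor-like polarizable continuum model of acetonitrile at B3LYP-D3(BJ)/def2-SVP, in electronic energy, raises the barrier, counted from the separated molecules, by 2.3 kcal/mol. Finally, going from the gas phase to the SMD (solvation model based on density) continuum model of acetonitrile at B3LYP-D3(BJ)/def2-SVP, in electronic energy, moves the barrier, counted from the separated molecules, by 0.7 kcal/mol, which counts as about the same.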